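`CC1([S@H+:8][Si-:9](C)C)CC1`

Two bonds have to change, Si9-H8 and S8-H8, in `CC1([S@H+:8][Si-:9](C)C)CC1>>CC1([S:8][SiH:9](C)C)CC1`. The step drawn here, read from left to right, is a shift of a hydrogen from sulfur to silicon in the Lewis adduct of a silylene with a single thiol molecule, the second half of the insertion into the S-H bond, computed in the gas phase. The drawing has one molecule on each side. On the left, `C[Si-:9](C)[SH+:8]C1(C)CC1` has sulfur S8 carrying the hydrogen H8 and a formal plus charge, joined to silicon Si9, which carries a formal minus charge. On the right, `C[SiH:9](C)[S:8]C1(C)CC1` is a neutral silane and thioether, with formal charges on neither S8 nor Si9. H8 is the atom that changes partners. Si9-H8 is the new bond on the product side, and S8-H8 is gone. Counting bonds as drawn, Si9 has three on the left and four on the right, while S8 has three on the left and two on the right. Two methyl groups stand on Si9. The group on S8 is a three-membered carbon ring with a methyl group on the ring carbon bonded to sulfur. A single level serves throughout, B3LYP-D3(BJ)/def2-SVP in the gas phase, for geometries and harmonic frequencies too; throughout this class one molecule becomes another; a reaction energy here is the product side's energy less the reactant side's, taken between the reactant and the product, each at its lowest located minimum; the free energies refer to 298.15 K and to ideal gases at 1 atm each; by the entropy term is meant minus the temperature times the step's change of entropy: plus where entropy falls, minus where it rises. A correction of +1.4 kcal/mol leads from this step's reaction energy of -52.8 kcal/mol in electronic energy to -51.4 kcal/mol in free energy. The number of molecules stays the same, so translation and nearly all rotation carry over: the entropy term alone comes to +1.0 kcal/mol; zero-point energy and thermal enthalpy make up the other +0.4 kcal/mol of the correction. Across all classes, over 17,607 computed steps in which one molecule becomes another (none larger than 26 non-hydrogen atoms), the median of the corrections is +0.1 kcal/mol and four in five fall between -1.6 kcal/mol and +3.1 kcal/mol; so the rule by the count of molecules reads, for a step of no known class: its electronic reaction energy unchanged, with 3.0 kcal/mol as the margin. Among 141 counted steps of this class the median correction is +1.3 kcal/mol; +0.5 kcal/mol to +2.2 kcal/mol holds four in five; this step lies inside that range. Knowing the class sharpens the estimate: add 1.3 kcal/mol to the electronic reaction energy of a further step to reach the one in free energy, margin 0.9 kcal/mol, and at least four in five of the counted corrections lie that near the median; both margins are on the correction between the two kinds of energy, neither on the level's own error; 0.9 kcal/mol on a median correction of 1.3 kcal/mol: more than half: what the class adds for a further step is the direction of the correction more than a number. On this step the rule by the count of molecules adds nothing: -52.8 kcal/mol against -51.4 kcal/mol computed, 1.4 kcal/mol apart, inside the count's margin of 3.0 kcal/mol. The class's rule yields -52.8 kcal/mol plus 1.3 kcal/mol, that is -51.5 kcal/mol, and leaves 0.1 kcal/mol to the computed -51.4 kcal/mol: inside the class's margin of 0.9 kcal/mol; on this step the class's rule is the closer of the two.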